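The ring of atoms in which the bonds change has four members at the saddle point of `[H]/N=[CH:7]\[C:5](N)=[C:2](\C)[CH:4]=O>>C[C:2]#[C:5]N.[H]/N=[CH:7]\[CH:4]=O`. A carbon-carbon bond forms, two carbon-carbon bonds break and a carbon-carbon double bond becomes a triple bond: this pattern the step shares with the other members of its class, steps that start from one molecule, all from a public data set, all recomputed at one level. The sorting looks at the changing bonds and at which of them share an atom, at nothing beyond in the molecule; the members hold up to 10 non-hydrogen atoms.

The starting material is one open-chain molecule, neutral as drawn, built around the carbon-carbon double bond C5-C2. C5 carries an amino group and the imine carbon C7, which bears one hydrogen and a double bond to a nitrogen that has a hydrogen of its own. C2 carries a methyl group and the aldehyde carbon C4, which bears one hydrogen and a double bond to oxygen. The chain ends at the imine nitrogen on one side and the aldehyde oxygen on the other. As drawn, C4 and C7 have no bond between them: the chain links them through C2 and C5, three bonds apart.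

Two molecules come out of the step. One is `[H]/N=[CH:7]\[CH:4]=O`, in which C4-C7 forms a new bond between the aldehyde carbon and the imine carbon. C5-C7 breaks and C2-C4 breaks, which parts both of those carbons from the former double bond. The other is `C[C:2]#[C:5]N`, in which C5-C2 is a triple bond, with C5 now bearing the amino group and C2 the methyl group.

In this class one molecule passes through the saddle point; its barriers here are measured from the minimum at the reactant end of the path, at B3LYP-D3(BJ)/def2-SVP, on that level's own geometries and harmonic frequencies, the gas ideal at 1 atm, 298.15 K. To the electronic barrier are added the changes in zero-point energy and thermal enthalpy and the entropy term, which is minus the temperature times the change in entropy. This step has an electronic barrier of 95.4 kcal/mol; in free energy it stands at 91.4 kcal/mol: a correction of -4.0 kcal/mol. One molecule keeps its translation and nearly all its rotation: the entropy term alone comes to -0.7 kcal/mol. The class is counted over 52 steps: their median correction is -3.0 kcal/mol, and four in five of them fall between -4.0 kcal/mol and -2.1 kcal/mol; the step told here lies at the lower end of that range. A margin of 1.0 kcal/mol around the electronic barrier less 3.0 kcal/mol took in at least four in five of these steps: keep it for a further step. 95.4 kcal/mol less 3.0 kcal/mol leaves 92.4 kcal/mol; computed: 91.4 kcal/mol; the gap, 1.0 kcal/mol, lies inside the margin.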